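`COc1ccccc1[C-:8]([CH:7]=[CH2:1])[N+:3](C)=[CH2:5]>>COc1ccccc1[C:8]1=[CH:7][CH2:1][CH2:5][N:3]1C`

`C[Si](C)(C)[C-:8]([CH:7]=[CH2:1])[N+:3](C)=[CH2:5]>>C[Si](C)(C)[C:8]1=[CH:7][CH2:1][CH2:5][N:3]1C`

Each of the two reactions drawn here, read from left to right, is a 1,5-electrocyclisation of a C-vinyl azomethine ylide.

Both reactions share an open chain of five atoms, running through C1, C7, C8, N3 and C5, and N3 bears a methyl group in each. C1 and C7 form a terminal vinyl unit on C8, and C5 is a methylene end doubly bonded to N3. As drawn, N3 carries a formal positive charge and C8 a formal negative charge. In both reactions the two ends of the chain join: C1-C5 forms, and no bond breaks as drawn. In the same step, C7-C1 drops to a single bond, N3-C5 drops to a single bond, and C8-C7 rises to a double bond. The one group that differs stands on C8. The 2-methoxyphenyl member carries there a benzene ring with a methoxy group on the ring carbon next to the point of attachment; the trimethylsilyl member carries a silicon atom with three methyl groups. C8 is neither end of the new bond: it is bonded to C7 and to N3, which are bonded to C1 and C5 respectively, and it is itself an end of C8-C7. The products are neutral five-membered rings with one nitrogen atom, and the varied group sits on a carbon of the ring double bond.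

Both members' barriers are counted from the reactant at its lowest located minimum; every barrier below is computed at B3LYP-D3(BJ)/def2-SVP in the gas phase; no lower barrier is named where the two lie within 1.0 kcal/mol; both kinds of energy are asked on one set of geometries, optimised at B3LYP-D3(BJ)/def2-SVP, with the harmonic frequencies from there; the zero-point-corrected energy is the electronic energy plus the zero-point energy of the harmonic vibrations.

In electronic energy the calculation gives 12.0 kcal/mol for the 2-methoxyphenyl member and 9.2 kcal/mol for the trimethylsilyl member: the two lie 2.8 kcal/mol apart, and the trimethylsilyl member has the lower barrier.

The barriers in the zero-point-corrected energy are 11.9 kcal/mol for the 2-methoxyphenyl member and 8.4 kcal/mol for the trimethylsilyl member; the trimethylsilyl member's is the lower by 3.5 kcal/mol.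

The 2-methoxyphenyl member's barrier moves by -0.1 kcal/mol from electronic energy to the zero-point-corrected energy, the trimethylsilyl member's by -0.8 kcal/mol; the trimethylsilyl member's barrier less the 2-methoxyphenyl member's makes a gap of -2.8 kcal/mol before the change and of -3.5 kcal/mol after, a move of 0.7 kcal/mol.

Among 123 counted pairs that 79 reactions of the class form, the same change of the kind of energy moves a barrier by 0.2 kcal/mol in the median and a pair's gap by 0.1 kcal/mol, sizes without sign; eight of ten gaps move by 0.3 kcal/mol or less; among the 61 pairs with a called gap in electronic energy the order is the same in the zero-point-corrected energy for 61, the other way round for none and too close to call for none; this pair is among those counted.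

When a further pair of the class is taken up, the gap in electronic energy stands for the gap in the zero-point-corrected energy, give or take 0.3 kcal/mol in eight cases of ten; against a gap's 0.1 kcal/mol, a barrier's own median move is 0.2 kcal/mol: twice as much or more; how true the harmonic treatment is lies outside these numbers.

For this pair the gap's move is 0.7 kcal/mol: beyond the 0.3 kcal/mol of eight in ten; the order of the two holds, with the trimethylsilyl member the lower in electronic energy as in the zero-point-corrected energy.

How often such an estimate holds was counted on some computed cases of the class; for further cases it may hold less often.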